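How high is the barrier for this step, and how much does the number depend on the level of theory?

Let's begin with the step as drawn: `[H]/[N:2]=[CH:9]/O.C[N:1](C)[C:6](=O)O>>C[N:1](C)[NH:2][CH:9](O)[C:6](=O)O`. One molecule has N2 carrying a single hydrogen and double-bonded to C9, and C9 carries a hydroxyl group. In the other, N1 carries two methyl groups and is bonded to C6, and C6 carries a carbonyl oxygen and a hydroxyl group. Now read across to the product. C6-C9 forms, N1-N2 forms, and N1-C6 breaks. C9-N2 drops to a single bond. The methyl groups stay on N1, the hydroxyl group stays on C9, and C6 keeps both its oxygens. At the saddle point, N1, N2, C9 and C6 form a ring of four atoms.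

The saddle point and the minima on both sides were optimised at B3LYP-D3(BJ)/def2-SVP, and every other level here is a single point on those geometries. That leaves two open questions. How high is the saddle point at that level? And what does each of the other levels give on those geometries?

The level is B3LYP-D3(BJ)/def2-SVP in the gas phase and the energies are given in electronic energy, unless something else is named; a barrier is counted from the separated molecules. For the step as drawn, the calculation finds an 81.9 kcal/mol barrier in electronic energy above the separated molecules at B3LYP-D3(BJ)/def2-SVP in the gas phase.

Take the other levels one at a time, starting with B3LYP/def2-SVP, which has the same basis set. Its single point yields an 88.4 kcal/mol barrier in electronic energy above the separated molecules at B3LYP/def2-SVP//B3LYP-D3(BJ)/def2-SVP in the gas phase. Going from B3LYP-D3(BJ)/def2-SVP to B3LYP/def2-SVP//B3LYP-D3(BJ)/def2-SVP, in electronic energy in the gas phase, raises the barrier, counted from the separated molecules, by 6.5 kcal/mol.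

Now for a different functional and a different basis set: ωB97M-V/def2-TZVP. Its single point gives an 88.6 kcal/mol barrier in electronic energy above the separated molecules at ωB97M-V/def2-TZVP//B3LYP-D3(BJ)/def2-SVP in the gas phase. Going from B3LYP-D3(BJ)/def2-SVP to ωB97M-V/def2-TZVP//B3LYP-D3(BJ)/def2-SVP, in electronic energy in the gas phase, raises the barrier, counted from the separated molecules, by 6.7 kcal/mol.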